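The forecaster saw the reactants, the product, the bonds that change, the level and the medium; it saw no number of the calculation, neither an energy nor a length nor a charge. The step is `CO[c:5]1o[cH:2][cH:4][cH:9]1.Clc1cccc(C[CH:8]=[O:6])c1>>CO[C@:5]12O[C@H:2]([CH:4]=[CH:9]1)[C@H:8](Cc1cccc(Cl)c1)[O:6]2`. The step drawn here, read from left to right, is a hetero-Diels-Alder reaction of a diene with a heterodienophile. Partner A is `CO[c:5]1[cH:9][cH:4][cH:2]o1`, which bears C2, C4, C5 and C9, and partner B is `[O:6]=[CH:8]Cc1cccc(Cl)c1`, which bears O6 and C8.

As drawn, C5 bears the methoxy group, and C2 is the other ring carbon bonded to the ring oxygen. C8 is the carbonyl carbon of partner B, and O6 is its oxygen. In the product, C2-C8 and C5-O6 are new bonds, C4-C9 rises to a double bond, C2-C4 and C9-C5 drop to single bonds, and C8-O6 drops to a single bond.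

The forecaster reasoned that the methoxy group on C5 would push electron density through the ring and make C2 the most nucleophilic site. It reasoned that C8 would be the electrophilic site of partner B. The forecaster pictured a start in which C2 would attack C8 while C5-O6 would lag. It expected C5-O6 to close only as charge developing on O6 sought a cationic C5. So the forecaster expected C2-C8 to be already advanced at the transition state and C5-O6 to stay long. The forecaster argued that the ring would have to surrender its stabilization and that the aldehyde carbonyl would be unactivated. It thought no catalyst or solvent would assist the polarized transition state. It expected the methoxy group and the strong polarity to help. From these costs and this help the forecaster inferred a figure for the barrier. The forecaster concluded that the transition state would be central overall because bond formation should be advanced on one side and barely begun on the other, with the ring only partly disrupted.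

Now the calculated structure. The transition state in the calculation is endo, and the reacting atoms form a ring of six atoms. The optimised structure has C2-C8 at 1.78 Å at the transition state. The forecast of 2.02 Å for C2-C8 proved 0.24 Å too long. The other forming bond appears as C5-O6 at 2.19 Å. The forecast of 2.45 Å for C5-O6 proved 0.26 Å too long. The path ends with C2-C8 at 1.57 Å at the product end of the path and C5-O6 at 1.47 Å.

How far have the bonds come? Charges are IAO charges and bond orders are Wiberg bond orders in the IAO basis, at B3LYP-D3(BJ)/def2-SVP. The two forming bonds carry a bond order of 0.66 for C2-C8 at the transition state and a bond order of 0.23 for C5-O6. Within the ring the computed values are a bond order of 1.63 for C4-C9, a bond order of 1.16 for C2-C4 and a bond order of 1.19 for C9-C5. The carbonyl bond shows a bond order of 1.32 for C8-O6. C2-C8 has made 70% of its change in bond order, and C5-O6 has made 26% of its change in bond order. The two forming bonds have made 48% of their change in bond order on average. The blind forecast that the transition state would be central holds: this is a central transition state. Along the path the bonds change in one stage, and along the path C2-C8 changes before C5-O6. Between the partners, partner A has given up 0.40 e of charge at the transition state, and partner B has taken up 0.40 e of charge at the transition state.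

The energies remain. Unless something else is named, barriers are counted from the separated molecules and given in electronic energy, in the gas phase, at ωB97M-V/def2-TZVP//B3LYP-D3(BJ)/def2-SVP. Among the frontier orbitals, the gap from the HOMO of partner A to the LUMO of partner B at B3LYP-D3(BJ)/def2-SVP, 4.6 eV, is smaller than the gap from the HOMO of partner B to the LUMO of partner A at B3LYP-D3(BJ)/def2-SVP, 7.4 eV. The energy spent on reshaping each partner comes next: the electronic distortion energy of partner A at B3LYP-D3(BJ)/def2-SVP in the gas phase, 27.8 kcal/mol, is larger than that of partner B, 23.3 kcal/mol. Opposite these stands an electronic interaction energy of -41.9 kcal/mol between the two distorted partners at the transition state at B3LYP-D3(BJ)/def2-SVP in the gas phase. Across the whole step the calculation gives a -6.0 kcal/mol reaction energy at ωB97M-V/def2-TZVP//B3LYP-D3(BJ)/def2-SVP in the gas phase, in electronic energy, between the separate, relaxed molecules of the two sides. Two barriers close the account. One is a barrier of 9.3 kcal/mol at B3LYP-D3(BJ)/def2-SVP in the gas phase, in electronic energy, above the separated molecules. The other is a barrier of 13.0 kcal/mol at ωB97M-V/def2-TZVP//B3LYP-D3(BJ)/def2-SVP in the gas phase, in electronic energy, above the separated molecules. The blind forecast of 27.0 kcal/mol for the barrier in electronic energy above the separated molecules at ωB97M-V/def2-TZVP//B3LYP-D3(BJ)/def2-SVP in the gas phase proved 14.0 kcal/mol too high.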